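Start with what the drawing shows and nothing more. The reactant `C[C@@]1(c2ccc([N+](=O)[O-])cc2)CC(=O)O1` is a four-membered ring. In labels it reads `C[C@@:5]1(c2ccc([N+](=O)[O-])cc2)[CH2:7][C:8](=O)[O:3]1`. C5 carries a methyl group and a phenyl ring, and the nitro group stands on that phenyl ring at the position opposite C5. C5 is also bonded to the ring oxygen O3 and to C7. C7 is a methylene carbon with two hydrogens and no other group. C8 is the carbonyl carbon of the ester group, joined to C7 and to O3, so the ring runs C5, C7, C8, O3.

The reaction is `C[C@@:5]1(c2ccc([N+](=O)[O-])cc2)[CH2:7][C:8](=O)[O:3]1>>C[C:5](c1ccc([N+](=O)[O-])cc1)=[O:3].O=[C:8]=[CH2:7]`. Two bonds break, C7-C5 and O3-C8. C7-C8 rises to a double bond. C5-O3 rises to a double bond. One product is the ketone `C[C:5](=[O:3])c1ccc([N+](=O)[O-])cc1`, which holds C5 and O3, and the other is `[CH2:7]=[C:8]=O`, which holds C7, C8 and the carbonyl oxygen.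

That much is certain, and it says nothing about the route. A careful reader has to ask four things. Does the ring reach the two molecules in a single stretch, or does something stop along the way? Where on the path does the transition state stand? How high is it? Do the two ring bonds change together or one after the other?

Before any number, the terms. The level is B3LYP-D3(BJ)/def2-SVP in the gas phase and the energies are given in electronic energy, unless something else is named; a barrier is counted from the minimum at the reactant end of the path. Likewise, by bond order is meant the Wiberg bond order in the IAO basis, by charge the IAO charge.

The shape of the route comes next: the path has a single stage. That leaves one top to locate, and its place has to be pinned down. The transition state lies at 59% of the stretch of the path in which the bonds change, and judged by how far the bond changes have come, the transition state is central.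

What do the atoms look like up there? The bonds to inspect are the two ring bonds that must break, C7-C5 and O3-C8. 59% into the stretch of the path in which the bonds change, the electronic energy at B3LYP-D3(BJ)/def2-SVP in the gas phase stands at 48.0 kcal/mol above the minimum at the reactant end of the path; C7-C5 is 2.42 Å long (bond order 0.28), O3-C8 is 1.63 Å long (0.59).

How high is that top, measured as a barrier? The calculation finds a barrier in electronic energy above the minimum at the reactant end of the path at B3LYP-D3(BJ)/def2-SVP in the gas phase that comes to 48.0 kcal/mol. Beside it stands a barrier in electronic energy above the minimum at the reactant end of the path at ωB97M-V/def2-TZVP//B3LYP-D3(BJ)/def2-SVP in the gas phase that comes to 54.9 kcal/mol.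

Now the question of sequence. One geometry is thin evidence for it, and what has to be known is where along the path each bond reaches the midpoint of its change. C7-C5 is half changed at 45% of the stretch of the path in which the bonds change, and O3-C8 is half changed at 63% of that stretch. C7-C5 is further along than O3-C8 at the transition state.

One check is left: what remains of the ring close to the product end? The same two bonds are the ones to inspect there. 97% into the stretch of the path in which the bonds change, the electronic energy at B3LYP-D3(BJ)/def2-SVP in the gas phase stands at 34.2 kcal/mol above the minimum at the reactant end of the path; C7-C5 is 2.72 Å long (bond order 0.03), O3-C8 is 2.16 Å long (0.10).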